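What meets the eye first in this drawing? `OC(C[C@H]1[C@@H]([C@H](C)c2cccc(-c3ccccc3)c2)C[N:3](CCC[CH2:8][Br:2])[C@@H]1C(=O)O)=O>>c1ccc(cc1)-c1cccc([C@H]([C@@H]2[C@H](CC(=O)O)[C@@H](C(O)=O)[N+:3]3(C2)[CH2:8]CCC3)C)c1.[Br-:2]`

The first thing the forecaster reasoned was that a neutral molecule would become an ion pair here. It reasoned too that charge separation should be costly in the gas phase.

The reaction is a cyclisation in which an amine drives out bromide from its own chain.

N3 carries a four-carbon arm that ends in C8 and Br2. N3-C8 forms and C8-Br2 breaks. In the product N3 bears a positive charge, and bromide is a separate anion.

How high should the barrier be? Several things should help. Bromide should be a good leaving group, and C8 should be an open primary carbon. The forecaster reasoned that the tether would hold the nitrogen lone pair close to C8 at little cost. It also thought that the closure would bend the nitrogen-carbon-bromine angle somewhat away from linear.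

Other things should hinder. N3 should be a tertiary amine flanked by the carbon bearing an acid group, and that would count against the attack. The two acid groups might offer their hydrogens to the departing bromide, and the forecaster expected that to ease the formation of the ion pair. The forecaster concluded with one figure for the barrier.

What should the transition state look like? The forecaster reasoned that costly charge separation in the gas phase should make it late. In the forecaster's view the carbon-bromine bond should be well stretched there, and the new bond should be substantially formed. The forecaster guessed one length for each of the two bonds.

Now the calculation.

The source of the structures and energies is a neural network potential, OrbMol v2.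

In all that follows, the zero is the path's first minimum, with gas-phase electronic energy.

How high is the step? The ring closure has a barrier of 28.0 kcal/mol, and the blind forecast of 23.0 kcal/mol for the barrier came out 5.0 kcal/mol too low. One initial conformer lies behind the barrier.

What of the step as a whole? It shows a reaction energy that comes to 5.1 kcal/mol between the path's two minima, the products staying together as an ion pair.

How far have the two bonds changed at the transition state?

The Wiberg bond orders stem from GFN2-xTB.

The optimised structure has a bond order of 0.39 for N3-C8 in the transition state beside a bond order of 0.49 for C8-Br2.

What are the lengths of the bond that breaks? The reactant has C8-Br2 measuring 1.95 Å at the reactant end. The saddle point has C8-Br2 measuring 2.56 Å in the transition structure, and the forecast of 2.55 Å for C8-Br2 proved 0.01 Å too short.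

And the bond that forms? The product has an N3-C8 length of 1.53 Å at the product end of the path. The saddle point has N3-C8 of length 1.95 Å in the transition state, and the guess of 2.08 Å for N3-C8 lay 0.13 Å too long. The potential was trained to match ωB97M-V in def2-TZVPD. The uphill reaction energy belongs to the gas phase. A polar solvent stabilises the ammonium and bromide ions, and there such a ring closure runs downhill.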